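Notes on this step, starting at the reactant end of the path, where every bond stands as drawn on the left: `[CH:8]#[N+:2][CH2-:5].Clc1cccc(C[C:6]#[CH:1])c1>>Clc1cccc(C[C:6]2=[CH:1][CH:8]=[N:2][CH2:5]2)c1`. The step drawn here, read from left to right, is a 1,3-dipolar cycloaddition of a nitrile ylide to an alkyne.

Left side, atom by atom. In `[CH:8]#[N+:2][CH2-:5]`, C8 carries one hydrogen and sits on a triple bond to N2; N2 carries the formal plus charge, and C5, a methylene end, carries the formal minus charge. In `[CH:1]#[C:6]Cc1cccc(Cl)c1`, C1 is the terminal alkyne carbon and holds one hydrogen, C6 is the inner alkyne carbon, and a methylene links C6 to a benzene ring with a chlorine meta to that link. Nothing on that benzene ring changes as drawn.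

Right side: a five-membered ring. Read round it, the atoms run C6, C1, C8, N2, C5 and back to C6. Two bonds form, C8-C1 and C5-C6. C1-C6 is drawn triple on the left and double on the right, and C8 ends up double-bonded to N2. The new ring carries the methylene side chain at C6, hydrogens stay on C1 and C8, and C5 remains a methylene.

Two things are open here: the place of the transition state on the path, and the order in which the two new bonds change.

Conventions for later me: what follows is electronic energy at B3LYP-D3(BJ)/def2-SVP in the gas phase wherever nothing else is named, with each barrier counted from the complex of the two partners. Also, the bond orders are of Wiberg's kind, in the IAO basis.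

The pairs to watch are C8 with C1 and C5 with C6. In the calculation, 24% of the way along the stretch of the path in which the bonds change the electronic energy at B3LYP-D3(BJ)/def2-SVP in the gas phase lies 13.1 kcal/mol above the complex of the two partners; C8-C1 measures 2.43 Å (bond order 0.22), C5-C6 measures 2.48 Å (0.20).

Where does the transition state lie? The transition state comes at 26% of the stretch of the path in which the bonds change. The climb comes out as a 13.2 kcal/mol barrier at B3LYP-D3(BJ)/def2-SVP in the gas phase, in electronic energy, above the complex of the two partners. Next to it stands a 13.8 kcal/mol barrier at ωB97M-V/def2-TZVP//B3LYP-D3(BJ)/def2-SVP in the gas phase, in electronic energy, above the complex of the two partners.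

Do C8-C1 and C5-C6 change together or one after the other? Along the path C5-C6 and C8-C1 change together.

Now C8-C1 and C5-C6 once more, on the other side of the transition state. On the computed path, 76% of the way along the stretch of the path in which the bonds change the electronic energy at B3LYP-D3(BJ)/def2-SVP in the gas phase lies 37.9 kcal/mol below the complex of the two partners; C8-C1 measures 1.85 Å (bond order 0.87), C5-C6 measures 1.88 Å (0.84).

The point at 76% of that stretch is not the path's end: its energy stands 48.6 kcal/mol above the minimum at the product end of the path. For the whole step, the calculation gives a -86.5 kcal/mol reaction energy at B3LYP-D3(BJ)/def2-SVP in the gas phase, in electronic energy, between the minima at the two ends of the path.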